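The starting molecule is `C=C[C@H](OC#N)OC(F)(F)F`, with labels `FC(F)(F)O[C@H:6]([CH:2]=[CH2:9])[O:8][C:1]#[N:3]`. Its carbon C6 bears four different things: a hydrogen, the trifluoromethoxy group, the vinyl group made of C2 and C9, and the oxygen O8 of a cyanate group. O8 is joined to C1, and C1 carries the terminal nitrogen N3 by a triple bond. C6 is thus bonded to two oxygen atoms, and C9 is the free methylene end of the vinyl group.

Which bonds have to change to reach `[O:8]=[C:1]=[N:3][CH2:9]/[CH:2]=[CH:6]\OC(F)(F)F`? N3-C9 forms. O8-C6 breaks. The drawn double bond of the vinyl group moves over to the neighbouring position between C6 and C2, and the cyanate becomes an isocyanate bound through nitrogen, as O8-C1 rises from a single to a double bond and C1-N3 drops from a triple to a double bond. At the transition state the reacting atoms form a ring of six atoms.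

What would one expect from the structures alone? The forecaster reasoned that a shift of this kind passes through one cyclic transition state, and it reasoned that no intermediate would interrupt it. The forecaster argued that the lone pair of the second oxygen on C6 could support positive character growing on that carbon. The carbon-oxygen bond was therefore expected to stretch while the new nitrogen-carbon bond would still be long. The forecaster judged the isocyanate to be the more stable side, so the transition state should come early and look like the reactant. The forecaster thought that the oxygen on C6 should also ease the climb a little.

Two conventions are needed for following the path. For the energies, unless something else is named, an energy here is an electronic energy at B3LYP-D3(BJ)/def2-SVP in the gas phase, and a barrier is counted from the minimum at the reactant end of the path. For the bonds, by bond order is meant the Wiberg bond order in the IAO basis.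

Where do the two bonds at C6 and C9 stand on the way up? In the calculation, 26% into the stretch of the path in which the bonds change, the electronic energy at B3LYP-D3(BJ)/def2-SVP in the gas phase stands at 13.9 kcal/mol above the minimum at the reactant end of the path; N3-C9 is 2.60 Å long (bond order 0.10), O8-C6 is 1.92 Å long (0.42).

How high is the top of the path? The computed profile has a barrier of 14.5 kcal/mol in electronic energy above the minimum at the reactant end of the path at B3LYP-D3(BJ)/def2-SVP in the gas phase. On the same geometries the second method yields a barrier of 19.5 kcal/mol in electronic energy above the minimum at the reactant end of the path at ωB97M-V/def2-TZVP//B3LYP-D3(BJ)/def2-SVP in the gas phase. The blind forecast of 20.0 kcal/mol for the barrier in electronic energy above the minimum at the reactant end of the path at B3LYP-D3(BJ)/def2-SVP in the gas phase came out 5.5 kcal/mol too high.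

Where along the stretch does that top lie? In the computed path, the transition state comes at 35% of the stretch of the path in which the bonds change. On its position, the blind forecast that the transition state would be early does not hold: judged by how far the bond changes have come, the transition state is central.

Do the breaking and the forming bond change together? As for the sequence, the forecast that O8-C6 would change before N3-C9 along the path holds: along the path O8-C6 changes before N3-C9.

Does anything interrupt the path between its two ends? Regarding the profile as a whole, the forecast that the path would run in one stage holds: the path has a single stage.

What remains to look at is the product end, where nitrogen sits on C9 and O8 has left C6. There, 98% into the stretch of the path in which the bonds change, the electronic energy at B3LYP-D3(BJ)/def2-SVP in the gas phase stands at 15.0 kcal/mol below the minimum at the reactant end of the path; N3-C9 is 1.53 Å long (bond order 0.88), O8-C6 is 2.71 Å long (0.01).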